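In `C[C:8](C)([S@@+:9](c1cccc([N+](=O)[O-])c1)[CH2-:7])[CH3:3]>>O=[N+]([O-])c1cccc([S:9][CH3:7])c1.C[C:8](C)=[CH2:3]`, the bond H3-C7 has to be made, and the bonds H3-C3 and C8-S9 have to be broken. As drawn, from left to right, this step is an alpha',beta elimination of a free sulfonium ylide over five centres, the ylide carbon taking the beta hydrogen, giving an alkene and a sulfide. The reactant carries a formal positive charge on S9 and a formal negative charge on C7. Three carbons are bonded to S9: the ylide carbon C7, the carbon C8, and a carbon of a phenyl ring that bears a nitro group meta to S9. S9 is drawn as a stereocentre with a defined configuration. C7 carries two hydrogens in the reactant. Besides S9, C8 carries two methyl groups and C3, and C3 is itself a methyl carbon with three hydrogens, H3 among them. H3 passes from C3 to C7, and C7 becomes the methyl carbon of the sulfide, with three hydrogens. In the sulfide, S9 is bonded to C7 and to the phenyl ring, and neither atom carries a formal charge. The bond C3-C8 rises to a double bond, and in the alkene C3 is a methylene end with two hydrogens, while C8 bears the two methyl groups.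

One level serves throughout, B3LYP-D3(BJ)/def2-SVP, and the energies are electronic; a barrier is counted from the reactant at its lowest located minimum; no structure was relaxed in a solvent model: each such model acts on the gas-phase geometries as they are. In the gas phase this step's barrier is 9.4 kcal/mol; in a conductor-like polarizable continuum model of acetonitrile it is 10.6 kcal/mol; that makes a shift of +1.2 kcal/mol. Looking at all 62 counted steps of this class, the barrier shifts by a median of +1.2 kcal/mol, in eight of ten steps by +0.3 kcal/mol to +2.2 kcal/mol; this step belongs to those counted and lies within that span. Turning to a further step of this class, add 1.2 kcal/mol to its barrier in the gas phase to estimate the one in the conductor-like model of acetonitrile; the margin that goes with the estimate is 1.0 kcal/mol (so far does the span reach from its median); the margin tells how well the one medium's barrier can stand in for the other's, nothing on the continuum model's accuracy; the margin of this class is larger than half of its median shift (1.0 kcal/mol against 1.2 kcal/mol): in eight of ten counted steps the barrier shifts the same way, by +0.3 kcal/mol at one end and +2.2 kcal/mol at the other, so the class gives the direction and not the size. For the step at hand, 9.4 kcal/mol plus 1.2 kcal/mol gives 10.6 kcal/mol, the very value computed in the conductor-like model of acetonitrile, to the tenth; without the 1.2 kcal/mol of the rule the gap is 1.2 kcal/mol. With the geometries unchanged, a better level, ωB97M-V/def2-TZVP, gives this step a gas-phase barrier of 20.3 kcal/mol.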